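I start with what hangs on the ring. In `C[C:2]1(C)[CH:5]=[CH:7][C:1](c2ccccc2F)=[CH:8][S:4]1` sulfur S4 is tied to C2, a saturated ring carbon that carries two methyl groups. On its other side S4 is tied to C8, a ring carbon with one hydrogen. C8 is double bonded to C1, and C1 carries the fluorophenyl group. C2 is joined to C5, C5 is double bonded to C7, and C7 is joined to C1.

The step as drawn is `C[C:2]1(C)[CH:5]=[CH:7][C:1](c2ccccc2F)=[CH:8][S:4]1>>C[C:2](C)=[CH:5]/[CH:7]=[C:1](/c1ccccc1F)[CH:8]=[S:4]`. As drawn, from left to right, this step is a six-electron ring opening of a 2H-thiopyran, in which the bond from sulfur to the saturated ring carbon breaks, to an open-chain thiocarbonyl compound with a cis middle double bond. In the drawing, S4-C2 breaks. S4-C8 rises to a double bond, C2-C5 rises to a double bond and C7-C1 rises to a double bond, while C5-C7 drops to a single bond and C1-C8 drops to a single bond.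

The forecaster thought the two methyl groups on C2 would lower the barrier. It reasoned that the fluorophenyl group on C1 would add stabilisation through conjugation in the open form. The forecaster reasoned that the ring would give up a strong carbon-sulfur single bond for a weak thiocarbonyl pi bond, so the open form should lie above the closed ring. It expected a real barrier for the step, and it expected a net energy cost as well.

How high is the climb? Unless something else is named, an energy here is an electronic energy at ωB97M-V/def2-TZVP on geometries from B3LYP-D3(BJ)/def2-SVP in the gas phase, and a barrier is counted from the reactant at its lowest located minimum. The calculation finds a 31.7 kcal/mol barrier in electronic energy above the reactant at its lowest located minimum at ωB97M-V/def2-TZVP//B3LYP-D3(BJ)/def2-SVP in the gas phase for this step. The blind forecast of 28.0 kcal/mol for the barrier in electronic energy above the reactant at its lowest located minimum at ωB97M-V/def2-TZVP//B3LYP-D3(BJ)/def2-SVP in the gas phase was 3.7 kcal/mol too low.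

Now the kind of energy. With zero-point energy included, the saddle point has a 30.0 kcal/mol barrier in electronic energy with zero-point energy above the reactant at its lowest located minimum at ωB97M-V/def2-TZVP//B3LYP-D3(BJ)/def2-SVP in the gas phase. Enthalpy brings a 30.2 kcal/mol barrier in enthalpy above the reactant at its lowest located minimum at ωB97M-V/def2-TZVP//B3LYP-D3(BJ)/def2-SVP in the gas phase. Free energy with harmonic modes comes to a 29.6 kcal/mol barrier in free energy (harmonic, 1 atm) above the reactant at its lowest located minimum at ωB97M-V/def2-TZVP//B3LYP-D3(BJ)/def2-SVP in the gas phase. The standard state of a free energy for a dissolved species is the reference concentration at which that species is counted. On the molar standard state, the harmonic treatment shows a 29.6 kcal/mol barrier in free energy (harmonic, 1 M) above the reactant at its lowest located minimum at ωB97M-V/def2-TZVP//B3LYP-D3(BJ)/def2-SVP in the gas phase. Treating the low modes after Grimme brings a 29.7 kcal/mol barrier in free energy (low modes after Grimme, 1 atm) above the reactant at its lowest located minimum at ωB97M-V/def2-TZVP//B3LYP-D3(BJ)/def2-SVP in the gas phase. On the molar standard state, that treatment shows a 29.7 kcal/mol barrier in free energy (low modes after Grimme, 1 M) above the reactant at its lowest located minimum at ωB97M-V/def2-TZVP//B3LYP-D3(BJ)/def2-SVP in the gas phase.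

Now hold the structures fixed and change only the method behind the energy. Keeping the structures of the saddle point and of the minima on both sides as B3LYP-D3(BJ)/def2-SVP gave them, the barrier in electronic energy above the reactant at its lowest located minimum in the gas phase is 24.0 kcal/mol at B3LYP-D3(BJ)/def2-SVP, 23.3 kcal/mol at B3LYP-D3(BJ)/6-31G(d), 28.9 kcal/mol at ωB97X-D/6-311+G(d,p), 30.3 kcal/mol at ωB97X-D/def2-TZVP and 31.7 kcal/mol at ωB97M-V/def2-TZVP. One by one, set against B3LYP-D3(BJ)/def2-SVP, B3LYP-D3(BJ)/6-31G(d)//B3LYP-D3(BJ)/def2-SVP moves the barrier, counted from the reactant at its lowest located minimum, by 0.7 kcal/mol, which counts as about the same, both in electronic energy in the gas phase. Next, set against B3LYP-D3(BJ)/def2-SVP, ωB97X-D/6-311+G(d,p)//B3LYP-D3(BJ)/def2-SVP raises the barrier, counted from the reactant at its lowest located minimum, by 4.9 kcal/mol, both in electronic energy in the gas phase. Then, set against B3LYP-D3(BJ)/def2-SVP, ωB97X-D/def2-TZVP//B3LYP-D3(BJ)/def2-SVP raises the barrier, counted from the reactant at its lowest located minimum, by 6.3 kcal/mol, both in electronic energy in the gas phase.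

That leaves where the step leads. The step ends with a 25.7 kcal/mol reaction energy in electronic energy between the minima at the two ends of the path at ωB97M-V/def2-TZVP//B3LYP-D3(BJ)/def2-SVP in the gas phase. Those two minima also show a 19.6 kcal/mol reaction energy in electronic energy between the minima at the two ends of the path at B3LYP-D3(BJ)/def2-SVP in the gas phase. The calculation also holds an 18.7 kcal/mol reaction energy in electronic energy between the separate, relaxed molecules of the two sides at ωB97M-V/def2-TZVP//B3LYP-D3(BJ)/def2-SVP in the gas phase. The blind forecast of 12.0 kcal/mol for the reaction energy in electronic energy between the separate, relaxed molecules of the two sides at ωB97M-V/def2-TZVP//B3LYP-D3(BJ)/def2-SVP in the gas phase was 6.7 kcal/mol too low.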